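What the forecaster could see was the pair of drawn structures, the list of bonds that change and the conditions asked about; what it could not see was any number from the calculation. The reaction as drawn is `C1CC1/[CH:1]=[CH:6]/[CH:5]=[CH2:3].O=C[C:9](Br)=[CH2:4]>>O=C[C@:9]1(Br)[C@@H:1](C2CC2)[CH:6]=[CH:5][CH2:3][CH2:4]1`. To fix the names, partner A is `[CH2:3]=[CH:5]/[CH:6]=[CH:1]/C1CC1`, which bears C1, C3, C5 and C6, and partner B is `[CH2:4]=[C:9](Br)C=O`, which bears C4 and C9. C1 carries the cyclopropyl ring, C3 is a plain methylene end, C4 is the other methylene end, and C9 carries both the bromine and the aldehyde group. Two bonds form, C3-C4 and C1-C9, and the reacting atoms make up a ring of six at the transition state, in the exo arrangement, with the aldehyde carbonyl s-cis to the C4-C9 double bond.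

The forecaster reasoned that the aldehyde pulls electron density out of the C4-C9 double bond. It reasoned that the cyclopropyl group pushes density into the four-carbon chain, so the barrier should be neither small nor forbidding. For C3-C4 the forecaster argued that two unsubstituted end carbons meet freely, so this contact should be the tighter one at the saddle point. For C1-C9 the forecaster thought that two substituted carbons have to meet, and it expected this contact to stay clearly the longer of the two. The forecaster concluded that the saddle point should come early, since it pictured the weaker contact as still long and the four-carbon chain as still close to its starting shape.

Now to what the optimised structure shows, starting with the geometry. At the methylene ends the calculation finds C3-C4 measuring 1.98 Å at the transition state. The forecast of 2.12 Å for C3-C4 came out 0.14 Å too long, which counts as a hit. The substituted ends come next, and the saddle point has C1-C9 measuring 2.89 Å. On that distance, the forecast of 2.48 Å for C1-C9 came out 0.41 Å too short. The motion across the saddle point is described by a single imaginary frequency of 473i cm-1, and of the stretching of the two forming bonds in the imaginary mode, C3-C4 makes up 95%.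

How far have the two bonds come in terms of bonding? A word on definitions: charges are IAO charges and bond orders are Wiberg bond orders in the IAO basis, at B3LYP-D3(BJ)/def2-SVP. By that count C3-C4 has covered 49% of the way to its product bond order at the transition state, while C1-C9 has covered 13% of the way to its product bond order. Put as one figure, on average the two forming bonds stand at 31% of their change in bond order. As to where the saddle point lies on the path, the blind forecast that the transition state would be early holds: the saddle point is early.

The cost of reaching this geometry can be split between the two molecules, and for that an energy convention is needed: barriers are counted from the separated molecules; unless something else is named they are given in electronic energy, in the gas phase, at PBE0-D3(BJ)/def2-SVP//B3LYP-D3(BJ)/def2-SVP. Bending the two molecules into shape is priced separately, and the electronic distortion energy of partner B at B3LYP-D3(BJ)/def2-SVP in the gas phase, 10.9 kcal/mol, is smaller than that of partner A, 15.2 kcal/mol. Against that cost stands an electronic interaction energy of -20.7 kcal/mol between the two distorted partners at the transition state at B3LYP-D3(BJ)/def2-SVP in the gas phase. The frontier orbitals give a gap of 3.5 eV from the HOMO of partner A to the LUMO of partner B at B3LYP-D3(BJ)/def2-SVP.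

What remains is the height of the barrier itself, and it depends on the functional chosen. One choice yields a barrier of 14.3 kcal/mol in electronic energy above the separated molecules at ωB97M-V/def2-TZVP//B3LYP-D3(BJ)/def2-SVP in the gas phase. Another yields a barrier of 12.8 kcal/mol in electronic energy above the separated molecules at M06-2X/def2-TZVP//B3LYP-D3(BJ)/def2-SVP in the gas phase. The level that was asked about gives a barrier of 4.0 kcal/mol in electronic energy above the separated molecules at PBE0-D3(BJ)/def2-SVP//B3LYP-D3(BJ)/def2-SVP in the gas phase. Set against this figure, the blind forecast of 14.5 kcal/mol for the barrier in electronic energy above the separated molecules at PBE0-D3(BJ)/def2-SVP//B3LYP-D3(BJ)/def2-SVP in the gas phase came out 10.5 kcal/mol too high.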